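Student: What can I read off this step from its two structures?

Tutor: Start with the left side of the reaction `C[C:5]#[N+:9][CH-:7][C:2](Cl)=[CH2:4]>>C[C:5]1=[N:9][CH:7]=[C:2](Cl)[CH2:4]1`: a methyl group sits on C5, a chlorine sits on C2, and C4, next to C2, is a methylene end.

As drawn, from left to right, this step is a 1,5-electrocyclisation of a C-vinyl nitrile ylide.

The reactant is an open chain. C5 is joined to N9 by a triple bond, N9 carries the formal plus charge, and C7, with its one hydrogen, carries the formal minus charge between N9 and C2. C2 and C4 share a double bond. The product is a neutral five-membered ring of four carbons and one nitrogen. On the product side the one new bond is C5-C4, which closes that ring, and no bond breaks. C5-N9, triple in the reactant, is a double bond in the product. C2-C4 drops to a single bond, and C7-C2 rises to a double bond.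

Reaction energies are differences between the reactant and the product, each at its lowest located minimum; the energies are electronic, in the gas phase; both levels are run on one set of geometries, from B3LYP-D3(BJ)/def2-SVP.

This step's reaction energy reads -45.4 kcal/mol at M06-2X/def2-TZVP and -49.3 kcal/mol at ωB97M-V/def2-TZVP, a shift of -3.9 kcal/mol.

For this class (99 counted steps), the shift has a median of -3.9 kcal/mol, eight of ten from -4.2 kcal/mol to -3.2 kcal/mol; this step is among those counted and lies inside that span.

With a further step of this class in hand, take 3.9 kcal/mol off its reaction energy at M06-2X/def2-TZVP to estimate the one at ωB97M-V/def2-TZVP; the margin is 0.7 kcal/mol, that span's farthest reach from its median; the margin tells how well the one level can stand in for the other in this class, not how accurate either is.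

Worked on this step, -45.4 kcal/mol less 3.9 kcal/mol makes -49.3 kcal/mol: the value at ωB97M-V/def2-TZVP, to the tenth.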